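The dipole `[CH2:3]=[N+:5](C)[N-:6]C(=O)C(F)(F)F` has a trifluoroacetyl group on N6, which bears the formal negative charge. Its middle atom N5 bears the formal positive charge and a methyl group, and C3 is a bare methylene end. The alkene `[CH2:7]=[CH:9]C(=O)NC` has a methylcarbamoyl group on C9, and C7 is a bare methylene end.

Which bonds must change? The reaction as drawn is `C[N+:5](=[CH2:3])[N-:6]C(=O)C(F)(F)F.CNC(=O)[CH:9]=[CH2:7]>>CNC(=O)[C@H:9]1[CH2:3][N:5](C)[N:6](C(=O)C(F)(F)F)[CH2:7]1`. C3-C9 forms and N6-C7 forms. C3-N5 drops to a single bond, and C9-C7 drops to a single bond. The product `CNC(=O)[C@H]1CN(C)N(C(=O)C(F)(F)F)C1` holds a five-membered ring.

What is varied? The second member takes the same dipole with the alkene `[CH2:7]=[CH:9]COC`, where a methoxymethyl group stands on C9 in place of the methylcarbamoyl group. The change therefore sits on an atom that gains a bond, the one that C3 attacks.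

What should this change do to the barrier? One would expect the methoxymethyl group to be a spectator, insulated from the double bond by one carbon. Its barrier should resemble that of a plain terminal alkene. The forecaster reasoned that the methylcarbamoyl group would lower the alkene's empty orbital and polarise the double bond. It expected C7 to become electron-poor, with N6 bonding there. The forecaster thought that the trifluoroacetyl group would dampen the nitrogen's nucleophilicity, but it still expected polarisation and extended conjugation to lower the barrier. The forecaster concluded that the methylcarbamoyl member would have the lower barrier, and it guessed a size for the gap.

The setting, unless another is named: electronic energy, ωB97M-V/def2-TZVP//B3LYP-D3(BJ)/def2-SVP, the gas phase, with a barrier measured from the separated molecules. The blind forecast that the methylcarbamoyl member would have the lower barrier holds: the barrier in electronic energy above the separated molecules at ωB97M-V/def2-TZVP//B3LYP-D3(BJ)/def2-SVP in the gas phase for the methoxymethyl member, 8.8 kcal/mol, is higher than that for the methylcarbamoyl member, 5.9 kcal/mol. On the size of that gap, the blind forecast of 2.5 kcal/mol for the gap by which the methylcarbamoyl member would lie below the other, both barriers taken in electronic energy above the separated molecules at ωB97M-V/def2-TZVP//B3LYP-D3(BJ)/def2-SVP in the gas phase, came out 0.4 kcal/mol too small, which counts as a hit. With the group on C9 as the one change, the barrier in electronic energy above the separated molecules at ωB97M-V/def2-TZVP//B3LYP-D3(BJ)/def2-SVP in the gas phase of the methylcarbamoyl member lies 2.9 kcal/mol below that of the methoxymethyl member.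

What happens at C3-C9, the new bond at the changed atom? C3-C9 at the transition state of the methoxymethyl member, 2.18 Å, is shorter than that bond at the transition state of the methylcarbamoyl member, 2.29 Å.

And at the other end of the alkene, where N6 meets C7? N6-C7 at the transition state of the methylcarbamoyl member, 2.14 Å, is shorter than that bond at the transition state of the methoxymethyl member, 2.25 Å.

How far have the two new bonds come? The measure here is bond order: by bond order is meant the Wiberg bond order in the IAO basis, at B3LYP-D3(BJ)/def2-SVP. The mean share of their change in bond order that the two forming bonds have made at the transition state of the methoxymethyl member, 32%, and that at the transition state of the methylcarbamoyl member, 32%, are about the same. In the calculation, the transition state is early in both members.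

How evenly do the two new bonds change? The synchronicity at the transition state of the methylcarbamoyl member, 0.95, is larger than that at the transition state of the methoxymethyl member, 0.88. N6-C7 and C3-C9 are about equally far along at the transition state of the methylcarbamoyl member.

Where does the step end? The reaction energy in electronic energy between the separate, relaxed molecules of the two sides at ωB97M-V/def2-TZVP//B3LYP-D3(BJ)/def2-SVP in the gas phase for the methoxymethyl member, -47.3 kcal/mol, and that for the methylcarbamoyl member, -46.6 kcal/mol, are about the same.

Does the N6-C7 distance at the transition state go along with the barrier?

In this pair the lower barrier in electronic energy above the separated molecules at ωB97M-V/def2-TZVP//B3LYP-D3(BJ)/def2-SVP in the gas phase goes with the shorter N6-C7 distance at the transition state.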